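Two bonds have to be made in `CC(C)(C)[CH:1]=[C:6]=O.CC(C)[CH:7]=[O:3]>>CC(C)[C@@H:7]1[C@H:1](C(C)(C)C)[C:6](=O)[O:3]1`: C1-C7 forms and C6-O3 forms, and of the double bonds already present, C1-C6 drops to a single bond and C7-O3 drops to a single bond. The ketene `CC(C)(C)[CH:1]=[C:6]=O` brings C1 and C6. C1 carries one hydrogen and the tert-butyl group, and C6 is the central carbon of the cumulated unit, joined by double bonds to C1 and to an oxygen that carries no label. The aldehyde `CC(C)[CH:7]=[O:3]` brings C7 and O3: C7 carries one hydrogen and the isopropyl group, and O3 is the carbonyl oxygen. Counting neighbours atom by atom shows what each centre has to take on. C1 has three neighbours in the ketene and four in the product, the new one being C7. C7 has three in the aldehyde and four in the product, the new one being C1. C6 has two in the ketene and three in the product, the new one being O3. O3 has one in the aldehyde and two in the product, the new one being C6. The unlabelled oxygen keeps its double bond, so C6 ends as the carbonyl carbon of the product. The product `CC(C)[C@H:7]1[O:3][C:6](=O)[C@H:1]1C(C)(C)C` is a beta-lactone, a four-membered ring of three carbons and one oxygen. Its ring runs from C7 through C1 and C6 to O3 and closes back on C7. The tert-butyl group stays on C1 and the isopropyl group stays on C7, so the two substituents end on neighbouring ring atoms. C1 and C7 are the two stereocentres of the product as drawn, each with one hydrogen. All four bond changes belong to this one step, and its saddle point is the structure in question. How high does it stand?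

No structure was relaxed in a solvent: each number there rests on single points at the gas-phase geometries and is set against the gas phase; energies are electronic, at B3LYP-D3(BJ)/def2-SVP, the barrier counted from the complex of the two partners; 0.5 kcal/mol or less counts as about the same. For this step the calculation gives a barrier of 24.8 kcal/mol in the gas phase. In the conductor-like model acetonitrile lowers the barrier by 0.8 kcal/mol and toluene lowers it by 0.4 kcal/mol: the second counts as about the same as in the gas phase. In SMD acetonitrile lowers the barrier by 0.7 kcal/mol and toluene lowers it by 0.1 kcal/mol: the second counts as about the same as in the gas phase. The conductor-like model and SMD lie within 0.5 kcal/mol of each other in the barrier, for each solvent. Charges are IAO charges. The labelled atoms as drawn are C1, the ketene carbon bearing the tert-butyl group, C6, the central ketene carbon, C7, the aldehyde carbon, and O3, the aldehyde oxygen; at them C1-C7 forms, C6-O3 forms, C1-C6 drops to a single bond and C7-O3 drops to a single bond. Signs aside, the labelled atoms bear about as much charge at the transition state as at the reactant end of the path. Take 100 steps computed alike whose labelled atoms bear about as much charge, signs aside, at the transition state: acetonitrile in the conductor-like model lowers the barrier in 54 of them, leaves it about the same in 33 and raises it in 13; this step is among the 54 with the lower barrier; in SMD acetonitrile lowers this step's barrier.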